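What happens to the atoms in `C[O:6][CH2:4]/[N:1]=[CH:2]\C=O>>C[O:6][CH:2](C=O)[N:1]=[CH2:4]`, and how far does its barrier depend on the calculation behind it?

Start with the bonds that have to be made and broken: C2-O6 forms and C4-O6 breaks. What is called its class here: steps of two public data sets, computed anew, whose bonds form, break and change in order between the same elements and in the same pattern as this one's.

Now read the left side of the arrow from its methyl end. A methyl group sits on O6, and O6 is an ether oxygen joined to C4. C4 is a methylene carbon with two hydrogens, and its remaining bond goes to N1. N1 carries no hydrogen: it has a single bond to C4 and a double bond to C2, so the molecule is an imine. C2 bears one hydrogen and a formyl group, and the carbon-oxygen double bond of that formyl group is drawn the same on both sides of the arrow.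

There is one molecule on each side, and the two are isomers: the step is a rearrangement inside a single molecule, with the methoxy group as the part that changes its place. It leaves C4 and arrives at C2, the two carbons attached to N1. O6 keeps its methyl group, and no hydrogen changes its place. Two further bonds answer to that shift: C2-N1 drops to a single bond and C4-N1 rises to a double bond. At the saddle point the reacting atoms C2, N1, C4 and O6 form a ring of four atoms.

What is new in the product is this: C2 now bears the methoxy group beside its formyl group and its hydrogen, and C4 has become a methylene end doubly bonded to N1.

On geometries from B3LYP-D3(BJ)/def2-SVP throughout: electronic energies in the gas phase, with barriers from the minimum at the reactant end of the path. From M06-2X/def2-TZVP to ωB97M-V/def2-TZVP this step's barrier goes from 71.0 kcal/mol to 65.8 kcal/mol: by -5.2 kcal/mol. Of its class 72 steps are computed alike: for them that move has a median of -3.7 kcal/mol, and eight of ten lie between -4.5 kcal/mol and -2.5 kcal/mol: this step lies under the lower end of that span. In eight of ten or more of these steps the class's median, added to the barrier at M06-2X/def2-TZVP, gave the barrier at ωB97M-V/def2-TZVP to within 1.2 kcal/mol: on a next step of the class computed alike allow for that much. For this step the sum is 67.3 kcal/mol and the barrier at ωB97M-V/def2-TZVP 65.8 kcal/mol: 1.5 kcal/mol apart, outside the allowance; without the median added the miss is 5.2 kcal/mol; this step is itself among the 72 steps counted.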